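I start from the drawing: `COB(OC)[C@H]1[C@H](C)[C@@:2]2(C)[N:5]=[N:9][C@@H:3]1[N:7]=[N:4]2>>COB(OC)[C@H]1[C@H](C)[C:2](C)=[N:5][N:9]=[CH:3]1.[N:7]#[N:4]`.

The forecaster reasoned that this step should release a very great deal of energy. It reasoned that the triple bond of dinitrogen and the new conjugated ring should supply that energy.

Now I read the structures for myself. C2 and C3 are the bridgeheads. Two bridges of doubly bonded nitrogens span them: N5 to N9 and N4 to N7. A third bridge runs through two carbons. The carbon beside C3 bears the dimethoxyboryl group, and the carbon beside C2 bears a methyl group. C2 has its own methyl group, and C3 has a hydrogen. C2-N4 breaks and N7-C3 breaks. N4 and N7 leave as dinitrogen. In the drawn product, C2-N5 and C3-N9 are double bonds and N9-N5 is a single bond. The other product is a six-membered ring of four carbons and two nitrogens. I commit to that reading.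

The step drawn here, read from left to right, is a retro-Diels-Alder loss of dinitrogen from the bicyclic adduct of an azine and an alkene.

Back to the forecaster's line of thought. The forecaster argued that a step with so great a driving force should have a transition state that still looks like the reactant. The forecaster concluded that the transition state should be early. It reasoned that the two breaking bonds would be only moderately stretched there. The forecaster expected a barrier below what the breaking of one isolated carbon-nitrogen bond would cost. It assumed that such a barrier would suit a ready thermal loss of dinitrogen.

The substituents came next for the forecaster. The forecaster thought that the methyl-bearing, quaternary C2 should have the weaker bond to nitrogen. It reasoned that C2 could better carry developing radical or cationic character. The forecaster judged that C3 should offer little such help, with its hydrogen and its boron-bearing neighbour. The forecaster expected the bond at C2 to be a little longer than the bond at C3 at the transition state.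

The forecast is complete. I turn to the calculation and take one item at a time.

Energy comes up now. The level is ωB97M-V/def2-TZVP//B3LYP-D3(BJ)/def2-SVP in the gas phase and the energies are given in electronic energy, unless something else is named; a barrier is counted from the reactant at its lowest located minimum. The step as a whole comes with a reaction energy in electronic energy between the separate, relaxed molecules of the two sides at ωB97M-V/def2-TZVP//B3LYP-D3(BJ)/def2-SVP in the gas phase that comes to -37.0 kcal/mol.

Next I go to the top of the path. The saddle point has a single imaginary frequency of 533i cm-1. How high does it stand? On the geometries optimised at B3LYP-D3(BJ)/def2-SVP, the saddle point's and those of the minima on both sides, the barrier in electronic energy above the reactant at its lowest located minimum in the gas phase comes to 9.9 kcal/mol at B3LYP-D3(BJ)/def2-SVP, 11.9 kcal/mol at M06-2X/6-311+G(d,p), 12.4 kcal/mol at PBE0-D3(BJ)/def2-TZVP, 13.2 kcal/mol at ωB97X-D/def2-TZVP and 13.0 kcal/mol at ωB97M-V/def2-TZVP. The blind forecast of 21.0 kcal/mol for the barrier in electronic energy above the reactant at its lowest located minimum at ωB97M-V/def2-TZVP//B3LYP-D3(BJ)/def2-SVP in the gas phase came out 8.0 kcal/mol too high.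

I ask once more how high it stands. Going from the gas phase to the SMD (solvation model based on density) continuum model of acetonitrile at B3LYP-D3(BJ)/def2-SVP, in electronic energy, moves the barrier, counted from the reactant at its lowest located minimum, by 0.1 kcal/mol, which counts as about the same. Going from the gas phase to the SMD (solvation model based on density) continuum model of toluene at B3LYP-D3(BJ)/def2-SVP, in electronic energy, moves the barrier, counted from the reactant at its lowest located minimum, by 0.2 kcal/mol, which counts as about the same.

Now the geometry. I begin at the methyl-bearing bridgehead. The path opens with C2-N4 measuring 1.48 Å at the reactant end of the path and reaches C2-N4 measuring 1.81 Å at the transition state. The forecast of 2.12 Å for C2-N4 came out 0.31 Å too long.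

I move across the molecule to the bridgehead with the hydrogen. The optimised structures have N7-C3 measuring 1.47 Å at the reactant end of the path and N7-C3 measuring 1.81 Å at the transition state. The forecast of 2.04 Å for N7-C3 came out 0.23 Å too long.

One question remains: what does the saddle point look like? By bond order is meant the Wiberg bond order in the IAO basis, by charge the IAO charge, at B3LYP-D3(BJ)/def2-SVP. The two bonds on their way out carry a C2-N4 bond order of 0.55 at the transition state and an N7-C3 bond order of 0.57. The atoms that stay in the ring have a C2-N5 bond order of 1.25, a C3-N9 bond order of 1.27 and an N9-N5 bond order of 1.55. The departing pair of nitrogens has an N4-N7 bond order of 2.33.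

I look at the motion over the saddle point. C2-N4 makes up 47% of the stretching of the two breaking bonds in the imaginary mode, and N7-C3 makes up 53% of the stretching of the two breaking bonds in the imaginary mode. The path has a single stage.

Now I place the saddle point on the way from one side to the other. C2-N4 stands at 43% of its change in bond order at the transition state, and N7-C3 stands at 42% of its change in bond order. The blind forecast that the transition state would be early does not hold: the transition state is central.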